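`C=[C:3](C)[N@H+:4](CC)[CH2-:1].C=[CH2:2]`

Let us look at what is on the board. N4 carries a hydrogen, an ethyl group and two carbons that matter to us: C1, a methylene end, and C3, which bears a methyl group and a terminal methylene. As drawn, N4 has the plus charge and C1 the minus charge. The partner is ethene, `C=[CH2:2]`, whose C2 holds the hydrogen H2.

Now we write down what must change. C1-H2 forms and C3-C2 forms; H2-C2 breaks and N4-C3 breaks. Two bonds form and two break in this step, and it ends in the diene `C=CC(=C)C` and the amine `CC[NH:4][CH3:1]`, in which C1 has become a methyl group on N4.

We have this saddle point, and the minima on both sides of it, as optimised at B3LYP-D3(BJ)/def2-SVP; each other level we consider is a single point on those geometries. What does each level say about the height of this one barrier? And how far apart do the numbers for this saddle point lie? We fix our convention next. Barriers are counted from the separated molecules; unless something else is named they are given in electronic energy, in the gas phase, at B3LYP-D3(BJ)/def2-SVP.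

We ask about the shifts before the barriers. We begin with the dispersion term inside the geometry's own level. At B3LYP-D3(BJ)/def2-SVP, in electronic energy, the D3(BJ) dispersion term lowers the barrier, counted from the separated molecules, by 5.0 kcal/mol. Now we leave that level for a single point on the same geometries. In electronic energy in the gas phase, the change from B3LYP-D3(BJ)/def2-SVP to M06-2X/def2-TZVP//B3LYP-D3(BJ)/def2-SVP raises the barrier, counted from the separated molecules, by 3.4 kcal/mol. The other single point is the next one to put on the board. In electronic energy in the gas phase, the change from B3LYP-D3(BJ)/def2-SVP to ωB97M-V/def2-TZVP//B3LYP-D3(BJ)/def2-SVP raises the barrier, counted from the separated molecules, by 3.8 kcal/mol.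

Now the barriers themselves, in the same order of levels, with the geometry's own level at the head. With the saddle point and the minima on both sides kept as optimised at B3LYP-D3(BJ)/def2-SVP, the barrier in electronic energy above the separated molecules in the gas phase comes to 23.3 kcal/mol at B3LYP-D3(BJ)/def2-SVP, 28.4 kcal/mol at B3LYP/def2-SVP, 26.7 kcal/mol at M06-2X/def2-TZVP and 27.1 kcal/mol at ωB97M-V/def2-TZVP.

What remains is the energy of the whole step, from the starting pair to the diene and the amine. The calculation sets this balance at a reaction energy of -70.7 kcal/mol in electronic energy between the separate, relaxed molecules of the two sides at B3LYP-D3(BJ)/def2-SVP in the gas phase. Next on the board stands a reaction energy of -74.0 kcal/mol in electronic energy between the separate, relaxed molecules of the two sides at B3LYP/def2-SVP//B3LYP-D3(BJ)/def2-SVP in the gas phase. Then comes a reaction energy of -68.0 kcal/mol in electronic energy between the separate, relaxed molecules of the two sides at M06-2X/def2-TZVP//B3LYP-D3(BJ)/def2-SVP in the gas phase. The last of the four is a reaction energy of -67.7 kcal/mol in electronic energy between the separate, relaxed molecules of the two sides at ωB97M-V/def2-TZVP//B3LYP-D3(BJ)/def2-SVP in the gas phase.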